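What happens in `CC(=O)[N-:2][N+:4](C)=[CH2:6].CCOC(=O)[C:3]#[CH:9]>>CCOC(=O)[C:3]1=[CH:9][N:2](C(C)=O)[N:4](C)[CH2:6]1`, and how high is its barrier?

Start with the bonds that have to be made: C6-C3 and N2-C9. As drawn, from left to right, this step is a 1,3-dipolar cycloaddition of an azomethine imine to an alkyne. The azomethine imine is `[CH2:6]=[N+:4](C)[N-:2]C(C)=O`. Its three-atom chain runs from the methylene carbon C6 through N4 to N2. N4 carries a methyl group and the formal positive charge, and it is joined to C6 by a double bond. N2 carries an acetyl group and the formal negative charge. The alkyne is `[CH:9]#[C:3]C(=O)OCC`, with a triple bond between C3 and C9. C3 bears the ethyl ester group and C9 bears a hydrogen. C6-N4 drops to a single bond, and C3-C9 drops to a double bond. The product `CCOC(=O)C1=CN(C(C)=O)N(C)C1` has a new five-membered ring with the two nitrogens adjacent and no formal charge on either.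

Counted from the separated molecules: electronic energies, gas phase, geometries from B3LYP-D3(BJ)/def2-SVP throughout. The barrier of this step: 2.0 kcal/mol at B3LYP-D3(BJ)/def2-SVP; 5.4 kcal/mol at B3LYP-D3(BJ)/def2-TZVP; the move, +3.4 kcal/mol. The median move among 392 steps of its class computed alike is +4.2 kcal/mol; eight of ten are found in the span from +3.2 kcal/mol to +5.2 kcal/mol: this step lies inside that span. Take the barrier at B3LYP-D3(BJ)/def2-SVP of a next step computed alike and add the median of its class; the barrier at B3LYP-D3(BJ)/def2-TZVP should lie within 1.0 kcal/mol of that: of the steps counted, eight of ten or more bear that out. This step's own barriers, 2.0 kcal/mol at B3LYP-D3(BJ)/def2-SVP and 5.4 kcal/mol at B3LYP-D3(BJ)/def2-TZVP, differ by 3.4 kcal/mol; the sum with the median is 6.2 kcal/mol, 0.8 kcal/mol the distance left: within the allowance. The 392 steps counted include this step.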